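Here is the step I am stuck on, `COc1ccc([C:2](=[O:1])/[CH:7]=[C:8](/C(F)(F)F)[O:9][SiH3:4])cc1>>COc1ccc(/[C:2]([O:1][SiH3:4])=[CH:7]/[C:8](C(F)(F)F)=[O:9])cc1`: how high is its barrier, and what does its transition state look like?

On first sight of these structures the forecaster pictured a transition state with silicon bound to both oxygens at once. Let us check that picture against what is drawn. On the left, Si4 sits on O9, and O9 sits on C8, which also carries the trifluoromethyl group. C7 links C8 to C2, and C2 carries the ketone oxygen O1 along with the methoxy-substituted aryl ring. On the right, Si4 sits on O1. O1-Si4 forms and O9-Si4 breaks. C8-O9 rises to a double bond and O1-C2 drops to a single bond. C2-C7 rises to a double bond and C7-C8 drops to a single bond.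

The step drawn here, read from left to right, is a 1,5-shift of a silyl group between the two oxygens of a silyl enol ether of a 1,3-dicarbonyl compound.

From there the forecaster reasoned toward the height of the climb. It reasoned that silicon readily expands its coordination, which should hold the barrier down. It also reasoned that the trifluoromethyl group should loosen O9-Si4, and that this should keep the barrier from going higher. For the geometry the forecaster expected both silicon-oxygen distances to be stretched beyond a normal single bond. It expected them to be close to each other, with the forming O1-Si4 the slightly longer one. The transition state should then be central.

Now let us take your questions in turn, starting with the energies. For these, the level is ωB97M-V/def2-TZVP//B3LYP-D3(BJ)/def2-SVP in the gas phase and the energies are given in electronic energy, unless something else is named; a barrier is counted from the reactant at its lowest located minimum. Comparing the two ends of the step, the calculation has a reaction energy in electronic energy between the separate, relaxed molecules of the two sides at ωB97M-V/def2-TZVP//B3LYP-D3(BJ)/def2-SVP in the gas phase that comes to 1.1 kcal/mol.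

How high is the climb you asked about? The barrier in electronic energy above the reactant at its lowest located minimum in the gas phase, always with the saddle point and the minima on both sides as optimised at B3LYP-D3(BJ)/def2-SVP, comes to 5.6 kcal/mol at B3LYP-D3(BJ)/def2-SVP, 7.0 kcal/mol at M06-2X/def2-TZVP, 7.5 kcal/mol at ωB97X-D/6-311+G(d,p), 6.3 kcal/mol at ωB97X-D/def2-SVP and 6.2 kcal/mol at ωB97M-V/def2-TZVP. The blind forecast of 21.0 kcal/mol for the barrier in electronic energy above the reactant at its lowest located minimum at ωB97M-V/def2-TZVP//B3LYP-D3(BJ)/def2-SVP in the gas phase came out 14.8 kcal/mol too high.

You may also ask what a surrounding medium does to that climb. Going from the gas phase to the SMD (solvation model based on density) continuum model of toluene at B3LYP-D3(BJ)/def2-SVP, in electronic energy, moves the barrier, counted from the reactant at its lowest located minimum, by 0.6 kcal/mol, which counts as about the same. Going from the gas phase to the SMD (solvation model based on density) continuum model of acetonitrile at B3LYP-D3(BJ)/def2-SVP, in electronic energy, lowers the barrier, counted from the reactant at its lowest located minimum, by 1.5 kcal/mol.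

Now for your second question, the transition state itself. The saddle point has a single imaginary frequency of 263i cm-1. Follow the silicon along the path, which starts from an O9-Si4 distance of 1.72 Å at the reactant end of the path and ends with an O1-Si4 distance of 1.72 Å at the product end of the path. The optimised saddle point has an O1-Si4 distance of 1.90 Å at the transition state. The forecast of 2.02 Å for O1-Si4 came out 0.12 Å too long, which counts as a hit. The partner bond on the other oxygen comes next, with an O9-Si4 distance of 1.90 Å. The forecast of 1.94 Å for O9-Si4 came out 0.04 Å too long, which counts as a hit.

Distances are one view of the saddle point, and electron counts give another. To see how far the bonds have come, note that bond orders are Wiberg bond orders in the IAO basis and charges are IAO charges, at B3LYP-D3(BJ)/def2-SVP. Around silicon the saddle point has O1-Si4 with a bond order of 0.47 at the transition state and O9-Si4 with a bond order of 0.47. The carbon chain shows C2-C7 with a bond order of 1.26 and C7-C8 with a bond order of 1.44. The two carbon-oxygen bonds show C8-O9 with a bond order of 1.37 and O1-C2 with a bond order of 1.39.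

Each atom's charge can be read across the path as well. The ketone oxygen of the left-hand structure has -0.45 e on O1 at the reactant end of the path against -0.47 e on O1 at the transition state. The silylated oxygen has -0.52 e on O9 at the reactant end of the path against -0.46 e on O9 at the transition state. Silicon has 0.87 e on Si4 at the reactant end of the path against 0.85 e on Si4 at the transition state.

Now the progress of the two bonds at silicon. O1-Si4 has covered 61% of the way to its product bond order, and O9-Si4 has covered 39% of the way to its product bond order. The two forming and breaking bonds have made 50% of their change in bond order on average. In the motion across the saddle point, O1-Si4 makes up 50% of the stretching of the two forming and breaking bonds in the imaginary mode, and O9-Si4 makes up 50% of the stretching of the two forming and breaking bonds in the imaginary mode. As for the look of the saddle point, the blind forecast that the transition state would be central holds: the transition state is central.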